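Start with what the forecaster could see. It had the two drawn structures, the list of bonds that change, the method and the medium. It had no energy, no length and no bond order from the calculation. You are in the same position for the next few minutes, so look at the drawing with me.

The reactant is `N[C:6]1([OH:4])C(N[C:1](O)=[O:7])C[CH2:5]1`. A four-membered carbon ring carries, on C6, an amino group and the hydroxyl group O4-H4. The neighbouring ring carbon bears a nitrogen, and that nitrogen holds the carbamic acid carbon C1 with its carbonyl oxygen O7. C5 is the ring methylene next to C6. The product is `N[C:6](C1C[CH2:5][C:1](O)([OH:7])N1)=[O:4]`. What has to happen? C5-C6 breaks, which opens the small ring. C1-C5 forms, which closes a five-membered ring through the nitrogen. O4-H4 breaks and O7-H4 forms, so the proton moves from one oxygen to the other. C6 ends up outside the ring as the carbon of a carboxamide, and C1 ends up with two hydroxyl groups. At the saddle point the reacting atoms form a ring of six atoms.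

How did the forecaster get from there to numbers? The forecaster reasoned that C5 is a plain methylene with nothing to steady the negative charge that should build on it. It reasoned that the carbonyl at C1 should be a poor target, since its nitrogen and hydroxyl neighbours were thought to feed electrons into it. The forecaster thought that the proton relay between the oxygens would help, but that several bonds would have to change at once. From these points it expected a climb that the driving force of the ring opening would not take away. For the geometry, the forecaster assumed a reaction that releases energy and therefore expected C1-C5 to be still long at the saddle point. The proton was expected to sit between O4 and O7 in something close to a shared position. The forecaster judged that the energy release should pull the saddle point toward the reactant, while the amount of reorganisation should push it back, and it guessed central.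

Now the calculation, and the geometry comes first. How far apart are the two carbons that must join? The optimised saddle point has C1-C5 at 2.53 Å at the transition state, against C1-C5 at 1.56 Å at the product end of the path. On that distance, the blind forecast of 2.15 Å for C1-C5 at the transition state came out 0.38 Å too short. The bond that opens the small ring is found with C5-C6 at 2.46 Å, and it starts with C5-C6 at 1.56 Å at the reactant end of the path.

Where is the proton? You find O7-H4 at 1.30 Å at the transition state and O4-H4 at 1.11 Å. The forecast of 1.25 Å for O7-H4 came out 0.05 Å too short, which counts as a hit.

Lengths alone do not tell you how far each bond has come, so turn to bond orders. A word on definitions: bond orders are Wiberg bond orders in the IAO basis and charges are IAO charges, at B3LYP-D3(BJ)/def2-SVP. For the ring-opening bond, C5-C6 stands at 74% of its change in bond order at the transition state. For the new carbon-carbon bond, C1-C5 stands at 25% of its change in bond order, and at the transition state, C1-C5 is less advanced than C5-C6. The two bonds to the proton come next: O4-H4 stands at 39% of its change in bond order at the transition state, and O7-H4 stands at 38% of its change in bond order. Along the whole course, along the path O4-H4 and O7-H4 change together. What happens on the methylene meanwhile? The charge analysis has -0.27 e on C5 at the reactant end of the path and -0.57 e on C5 at the transition state. Over all four bonds, the four forming and breaking bonds have made 44% of their change in bond order on average, with a synchronicity of 0.77 at the transition state. As to where the saddle point lies, the blind forecast that the transition state would be central holds: the transition state is central.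

That leaves the height. The convention is this: barriers are counted from the minimum at the reactant end of the path; unless something else is named they are given in electronic energy, in the gas phase, at ωB97M-V/def2-TZVP//B3LYP-D3(BJ)/def2-SVP. How high is the climb? The computed path shows a barrier of 64.7 kcal/mol in electronic energy above the minimum at the reactant end of the path at ωB97M-V/def2-TZVP//B3LYP-D3(BJ)/def2-SVP in the gas phase. Against that number, the blind forecast of 38.0 kcal/mol for the barrier in electronic energy above the minimum at the reactant end of the path at ωB97M-V/def2-TZVP//B3LYP-D3(BJ)/def2-SVP in the gas phase came out 26.7 kcal/mol too low.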